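`O=c1o[cH:7][cH:6][cH:8][cH:2]1.CC[C:4](C(=O)OC)=[CH2:3]`

The bonds C2-C4 and C7-C3 have to be made in `O=c1o[cH:7][cH:6][cH:8][cH:2]1.CC[C:4](C(=O)OC)=[CH2:3]>>CC[C@@:4]1(C(=O)OC)[C@H:2]2C(=O)O[C@H:7]([CH:6]=[CH:8]2)[CH2:3]1`: what barrier does this step carry in two kinds of calculation, and what allowance does that give for a next step of its class? As drawn, from left to right, this step is a Diels-Alder reaction of a 2-pyrone with an alkene. The ring molecule `O=c1[cH:2][cH:8][cH:6][cH:7]o1` has six ring atoms, five carbons and one oxygen. Its ring oxygen is bonded to C7 and to the lactone carbonyl carbon, and that carbonyl carbon is bonded to C2. The remaining ring atoms make a chain of four carbons, C2, C8, C6 and C7, each with one hydrogen and drawn with double bonds C2-C8 and C6-C7. The alkene `[CH2:3]=[C:4](CC)C(=O)OC` has its double bond between C4 and C3: C3 is a methylene end, and C4 bears an ethyl group and a methyl ester group. C2 and C7, the ends of the chain, are the atoms that receive the alkene carbons: C2-C4 forms with C4, and C7-C3 forms with C3. No bond breaks. C2-C8 and C6-C7 each drop to a single bond, C8-C6 rises to a double bond, and C4-C3 drops to a single bond. The product `CC[C@:4]1(C(=O)OC)[CH2:3][C@H:7]2[CH:6]=[CH:8][C@@H:2]1C(=O)O2` has a new six-membered carbon ring, spanned between C2 and C7 by the lactone oxygen and carbonyl carbon, with C2 and C7 as bridgeheads. C4 now bears four carbon substituents and no hydrogen.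

Geometries from B3LYP-D3(BJ)/def2-SVP; on them electronic energies in the gas phase, barriers from the separated molecules. This step's barrier reads 11.5 kcal/mol at B3LYP-D3(BJ)/def2-SVP and 16.3 kcal/mol at B3LYP-D3(BJ)/def2-TZVP, a move by +4.8 kcal/mol. Eight of ten of the 180 steps of its class computed alike show a move between +4.0 kcal/mol and +6.1 kcal/mol, with a median of +4.8 kcal/mol: this step lies inside that span. For a next step computed alike expect the barrier at B3LYP-D3(BJ)/def2-TZVP within 1.3 kcal/mol of its barrier at B3LYP-D3(BJ)/def2-SVP plus the class's median: in the class itself that held for eight of ten or more of the steps. Two distances for this step: 4.8 kcal/mol between its barriers at B3LYP-D3(BJ)/def2-SVP and at B3LYP-D3(BJ)/def2-TZVP as they stand, 0.0 kcal/mol once the median is added (16.3 kcal/mol): the latter is within the allowance. This step is itself among the 180 steps counted.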